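What bonds change in `CC(=O)c1ccc([S@@:4](=O)[O:7][CH2:6][C:2]#[CH:9])cc1>>CC(=O)c1ccc([S:4](=O)([CH:9]=[C:2]=[CH2:6])=[O:7])cc1`, how far apart do the step's two computed barriers lie, and what allowance does that give for a next step of its class? The bond C9-S4 has to be made and the bond C6-O7 has to be broken. The step drawn here, read from left to right, is a [2,3] rearrangement of a propargyl sulfinate to an allenyl sulfone. Reactant and product are isomers: one molecule gives one molecule, with no atom gained or lost. In the reactant, S4 is a stereocentre as drawn. It bears an unlabelled oxygen through a double bond, O7 through a single bond, and a benzene ring that carries an acetyl group para to S4. O7 is bonded to the methylene carbon C6, and C6 is bonded to C2. C2 is joined by a triple bond to C9, the alkyne end with its one hydrogen. At the saddle point the reacting atoms S4, O7, C6, C2 and C9 form a ring of five atoms. In the product, C9-S4 is the new bond and O7-S4 rises to a double bond, so S4 is a sulfone sulfur with two doubly bonded oxygens, the benzene ring and C9, and it is no longer a stereocentre as drawn. C2-C6 rises to a double bond, and C9-C2 is now a double bond, so C2 stands between two double bonds in an allene. C9 bears sulfur and one hydrogen, and C6 is a methylene end with no oxygen on it. On geometries from B3LYP-D3(BJ)/def2-SVP throughout: electronic energies in the gas phase, with barriers from the reactant at its lowest located minimum. The barrier of this step: 30.6 kcal/mol at M06-2X/def2-TZVP; 28.1 kcal/mol at ωB97M-V/def2-TZVP; the move, -2.5 kcal/mol. Over 85 steps of the class, computed alike, that change has a median of -2.7 kcal/mol; its middle eight tenths run from -3.8 kcal/mol to -1.9 kcal/mol: this step lies inside that span. Take what M06-2X/def2-TZVP gives for the barrier of a next step computed alike, add the class's median, and the result estimates the ωB97M-V/def2-TZVP barrier within an allowance of 1.1 kcal/mol: the sum lay that near in eight of ten or more of the steps counted. Left as they are, this step's two barriers are 2.5 kcal/mol apart; the sum with the median, 27.9 kcal/mol, is 0.2 kcal/mol off, within the allowance. The 85 steps counted include this step.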